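In `CC[CH:7]=[C:5]=O.C1C[CH:2]=[CH:1]1>>CC[C@@H:7]1[C:5](=O)[C@H:1]2CC[C@@H:2]12`, you have to make C7-C2 and C5-C1, and you break no bond outright: C7-C5 drops to a single bond, and C1-C2 drops to a single bond. As drawn, from left to right, this step is a [2+2] cycloaddition of a ketene with an alkene to a cyclobutanone. What are you starting from? On the left stands a ketene, `CC[CH:7]=[C:5]=O`: C5 carries the oxygen and is double-bonded to C7, and C7 carries an ethyl group and one hydrogen. Its partner is cyclobutene, `[CH:2]1=[CH:1]CC1`, a four-membered ring whose double bond joins C1 and C2, each with one hydrogen; two methylene groups complete the ring. And what do you get on the right? The product `CC[C@@H:7]1[C:5](=O)[C@H:1]2CC[C@@H:2]12` has two four-membered rings that share the edge C1-C2. One ring runs through C7, C5, C1 and C2 and is the cyclobutanone, with its carbonyl at C5; the other holds the two methylene groups. What sits at the reacting atoms now? C7, C1 and C2 are stereocentres as drawn, each with one hydrogen, and C5 bears no hydrogen. One set of geometries, optimised at B3LYP-D3(BJ)/def2-SVP, serves both levels; by reaction energy is meant the difference between the separate, relaxed molecules of the two sides; the comparison is of electronic energies in the gas phase. From B3LYP-D3(BJ)/def2-SVP to B3LYP-D3(BJ)/def2-TZVP this step's reaction energy goes from -32.6 kcal/mol to -25.7 kcal/mol, a shift of +6.9 kcal/mol. Within the class, over 85 counted steps, the same change of level shifts the reaction energy by +6.3 kcal/mol in the median, by +5.6 kcal/mol to +7.1 kcal/mol in eight of ten; this step is among those counted and lies inside that span. For a further step of this class, add 6.3 kcal/mol to the value at B3LYP-D3(BJ)/def2-SVP, and the result estimates its reaction energy at B3LYP-D3(BJ)/def2-TZVP, allowing 0.8 kcal/mol, as far as that span reaches from the median; the margin is on the shift between the two levels alone, not on how accurate either level is. This step by the rule: -32.6 kcal/mol plus 6.3 kcal/mol comes to -26.3 kcal/mol; the calculation at B3LYP-D3(BJ)/def2-TZVP has -25.7 kcal/mol; 0.6 kcal/mol apart, inside the margin.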